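What can be said of this step before any energy is known? Start with the drawn structures. In `C1O[C-:9]1[NH+:1]=[CH2:6]` the carbon C9 belongs to a three-membered ring of two carbons and one oxygen, and it bears a formal negative charge. Next to C9 stands N1, which carries one hydrogen and a formal positive charge. N1 is doubly bonded to C6, a methylene end. The partner is methanol, `O[CH3:3]`: C3 carries the hydroxyl group and also H3, the hydrogen that has to change places. In the product, `O[CH2:3][CH2:6][NH:1][CH:9]1CO1`, the former H3 is bonded to C9, the three-membered ring is still present, and N1 carries a two-carbon chain that ends in the hydroxyl group.

Four changes are needed in the same step: C9-H3 forms, C3-C6 forms, C3-H3 breaks, and C6-N1 drops to a single bond. The saddle point and the minima on both sides were optimised at B3LYP-D3(BJ)/def2-SVP, and every other level here is a single point on those geometries.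

What has to be known now? How high is the barrier at the geometry's own level? What do other levels give for this saddle point? And how far does each stand from the first number?

Energies are given in electronic energy at B3LYP-D3(BJ)/def2-SVP in the gas phase, unless something else is named, and a barrier is counted from the separated molecules. On that footing the calculation finds a barrier of 19.1 kcal/mol in electronic energy above the separated molecules at B3LYP-D3(BJ)/def2-SVP in the gas phase.

A barrier is always a barrier at some level. Begin with the level that shares its basis set with the geometry's own level. It returns a barrier of 23.4 kcal/mol in electronic energy above the separated molecules at B3LYP/def2-SVP//B3LYP-D3(BJ)/def2-SVP in the gas phase. Two further levels remain, each with a second basis set. The first of them brings a barrier of 22.5 kcal/mol in electronic energy above the separated molecules at M06-2X/def2-TZVP//B3LYP-D3(BJ)/def2-SVP in the gas phase. The other comes to a barrier of 21.8 kcal/mol in electronic energy above the separated molecules at ωB97M-V/def2-TZVP//B3LYP-D3(BJ)/def2-SVP in the gas phase.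

How far, then, does each stand from the number at the geometry's own level? Take them in the same order. Set against B3LYP-D3(BJ)/def2-SVP, B3LYP/def2-SVP//B3LYP-D3(BJ)/def2-SVP raises the barrier, counted from the separated molecules, by 4.4 kcal/mol, both in electronic energy in the gas phase. Next in line, set against B3LYP-D3(BJ)/def2-SVP, M06-2X/def2-TZVP//B3LYP-D3(BJ)/def2-SVP raises the barrier, counted from the separated molecules, by 3.5 kcal/mol, both in electronic energy in the gas phase. And for the last one, set against B3LYP-D3(BJ)/def2-SVP, ωB97M-V/def2-TZVP//B3LYP-D3(BJ)/def2-SVP raises the barrier, counted from the separated molecules, by 2.7 kcal/mol, both in electronic energy in the gas phase.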